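Looking at `C[C@H]1CO[C@@H](C)C1`, the forecaster thought of a methane loss through four atoms at once. Let us draw it on the board as `C[C@@H]1OC[C@H:1]([CH3:2])[CH2:7]1>>[CH4:2].C[C@@H]1OC[CH:1]=[CH:7]1`. The methyl carbon C2 hangs on ring carbon C1, and the neighbouring ring carbon C7 carries H7. In the drawing C2-C1 breaks, C7-H7 breaks, C2-H7 forms, and the products are `[CH4:2]` and `C[C@H]1[CH:7]=[CH:1]CO1`. The reacting atoms C1, C2, C7 and H7 close a ring of four atoms at the transition state.

Now the reasoning from the structures alone. The forecaster argued that the four-membered arrangement would force the moving hydrogen to bridge two carbons side by side with poor overlap. It reasoned that a strong carbon-carbon single bond would have to stretch before the new pi bond could pay anything back. The forecaster judged that the ring oxygen, one carbon removed from the reacting pair, would give the reacting pair no strong support. The forecaster concluded that the barrier should lie near the top of what neutral reorganisations of this kind cost. For the geometry, the forecaster pictured the methyl carbon pulled well away from C1. It expected the new bond from C2 to the hydrogen to be mostly made yet still stretched, with the hydrogen in a tight bridge. The forecaster reasoned that breaking and making would be comparably advanced, so it expected a saddle point in the middle of the path.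

We turn to what the calculation gives, geometry to begin with. At the start we have C2-C1 at 1.53 Å at the reactant end of the path and C7-H7 at 1.10 Å. The saddle point shows C2-H7 at 1.61 Å and C7-H7 at 1.47 Å and C2-C1 at 2.14 Å at the transition state. It carries a single imaginary frequency of 1962i cm-1, and we can ask which stretches make up that motion: C2-H7 makes up 56% of the stretching of the three forming and breaking bonds in the imaginary mode, while C2-C1 makes up 1% of the stretching of the three forming and breaking bonds in the imaginary mode. The remaining part belongs to the other bond of the hydrogen: C7-H7 makes up 44% of the stretching of the three forming and breaking bonds in the imaginary mode.

How far has each bond come? A word on definitions: bond orders are Wiberg bond orders in the IAO basis and charges are IAO charges, at B3LYP-D3(BJ)/def2-SVP. The calculation gives a bond order of 0.36 for C2-C1 at the transition state and a bond order of 0.14 for C2-H7. In terms of progress, C2-C1 stands at 64% of its change in bond order, and C2-H7 stands at 13% of its change in bond order. So C2-H7 is less far along than the mostly made bond that the forecaster expected. For the carbon-hydrogen bond that is given up, C7-H7 stands at 72% of its change in bond order. Breaking thus runs ahead of making, whereas the forecaster expected the two to be comparably advanced. Over the whole set, on average the three forming and breaking bonds stand at 50% of their change in bond order. As for the sequence, along the path C2-C1 changes before C2-H7, and the path has a single stage. The charges tell us where the electrons sit in the four-membered ring: the calculation gives a charge of -0.60 e on C2 at the transition state and a charge of 0.31 e on H7.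

Now we need the energies, and a convention for them: the level is ωB97M-V/def2-TZVP//B3LYP-D3(BJ)/def2-SVP in the gas phase and the energies are given in electronic energy, unless something else is named; a barrier is counted from the minimum at the reactant end of the path. For the height of the saddle point, the same saddle point gives a barrier in electronic energy above the minimum at the reactant end of the path in the gas phase of 113.8 kcal/mol at B3LYP-D3(BJ)/def2-SVP, 116.7 kcal/mol at M06-2X/def2-TZVP and 117.8 kcal/mol at ωB97M-V/def2-TZVP. Across the whole step the calculation gives a reaction energy of 20.3 kcal/mol in electronic energy between the minima at the two ends of the path at ωB97M-V/def2-TZVP//B3LYP-D3(BJ)/def2-SVP in the gas phase.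

With that on the board we go through the items one by one. On the methyl carbon and C1: the blind forecast of 2.15 Å for C2-C1 at the transition state came out 0.01 Å too long, which counts as a hit. On the methyl carbon and the hydrogen: the forecast of 1.45 Å for C2-H7 came out 0.16 Å too short. On the place of the saddle point along the path: the blind forecast that the transition state would be central holds: the saddle point is central. On the height: the blind forecast of 96.0 kcal/mol for the barrier in electronic energy above the minimum at the reactant end of the path at ωB97M-V/def2-TZVP//B3LYP-D3(BJ)/def2-SVP in the gas phase came out 21.8 kcal/mol too low.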